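`CC(=O)[C:1]#[N+:9][O-:5].COC(=O)[C:3]#[C:2]C(F)(F)F`

The ring to keep in view is the one of five reacting atoms at the saddle point, C3, C1, N9, O5 and C2, in this reaction: `CC(=O)[C:1]#[N+:9][O-:5].COC(=O)[C:3]#[C:2]C(F)(F)F>>COC(=O)[c:3]1[c:1](C(C)=O)[n:9][o:5][c:2]1C(F)(F)F`. The step drawn here, read from left to right, is a 1,3-dipolar cycloaddition of a nitrile oxide to an alkyne.

Start with `CC(=O)[C:1]#[N+:9][O-:5]`. Its chain runs C1, N9, O5: C1 carries a triple bond to N9, N9 carries the formal plus charge, and O5, at the end of the chain, carries the formal minus charge. The one other substituent on C1 is an acetyl group, attached through its carbonyl carbon. The partner is `COC(=O)[C:3]#[C:2]C(F)(F)F`, with C3 and C2 as the two ends of a triple bond. C3 bears a methyl ester group, attached through the ester's carbonyl carbon, and C2 bears a trifluoromethyl group. Neither alkyne carbon has a hydrogen.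

The pairing as drawn is C1 with C3 and O5 with C2. C1-C3 forms, a new carbon-carbon bond, and O5-C2 forms, a new carbon-oxygen bond. Each end of the chain thus takes one end of the alkyne. The triple bond C1-N9 drops to a double bond, and the triple bond C3-C2 drops to a double bond as well. N9 and O5 are drawn joined by a single bond on both sides, and no bond is drawn as broken, so every atom of both molecules stays in the one product. What is new in `COC(=O)[c:3]1[c:1](C(C)=O)[n:9][o:5][c:2]1C(F)(F)F` is a five-membered ring with N9 and O5 as neighbours and no formal charges: C1 bears the acetyl group, C3 the ester group and C2 the trifluoromethyl group.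

B3LYP-D3(BJ)/def2-SVP, gas phase, for energies, geometries and harmonic frequencies alike; in this class two molecules meet at the saddle point, and both barriers count from the separated molecules. Added here is the change in zero-point energy, the energy that a molecule's vibrations keep even at absolute zero. The barrier goes from 4.5 kcal/mol in electronic energy to 5.0 kcal/mol with zero-point energy: by +0.5 kcal/mol. Four in five of 118 counted reactions of the class show a correction from +0.3 kcal/mol to +1.0 kcal/mol, median +0.6 kcal/mol. Adding 0.6 kcal/mol to the electronic barrier of each of these reactions gave the one with zero-point energy to within 0.4 kcal/mol in at least four cases in five: the margin to keep. This reaction's own sum, 5.1 kcal/mol, misses the computed 5.0 kcal/mol by 0.1 kcal/mol: inside the margin.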